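`FC(F)(F)c1cc[c:4]2c(c1)[c:9]([C:6](=[O:5])[O-:1])[n:8][o:7]2`

On C9 of the five-membered ring sits a carboxylate group made of C6, O5 and O1. Beside C9 stands N8, bonded to O7, and O7 is bonded to C4 of the benzene ring. The trifluoromethyl group stands para to C4. What is drawn to happen to these atoms? The step is drawn as `FC(F)(F)c1cc[c:4]2c(c1)[c:9]([C:6](=[O:5])[O-:1])[n:8][o:7]2>>[O:5]=[C:6]=[O:1].FC(F)(F)c1cc[c:4]([O-:7])c([C:9]#[N:8])c1`. The drawing asks for two bonds to break, C6-C9 and N8-O7. C6 leaves with O5 and O1 as carbon dioxide, C9 and N8 end in the cyano group, and O7 carries the negative charge on C4. As drawn, from left to right, this step is a Kemp decarboxylation, in which a 1,2-benzisoxazole-3-carboxylate loses carbon dioxide in one step as the N-O bond breaks.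

What would decide the height of the climb? The forecaster reasoned that it would depend on how well the negative charge was handled as the carbon-carbon bond stretched. It reasoned that the charge would flow through the ring toward O7. The forecaster thought that the weak bond to nitrogen would make O7 a very good acceptor. The trifluoromethyl group was expected to stabilise the growing charge by induction. The forecaster judged that the polar medium would not stabilise the reactant carboxylate heavily. And what of the energy of the whole step? The forecaster expected the step to release energy. It reasoned that a weak nitrogen-oxygen bond would be traded for a stable carbon dioxide molecule, a strong carbon-nitrogen triple bond and a charge delocalized over oxygen and the ring.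

Before any number can mean anything, a convention has to be fixed. Energies are given in electronic energy at ωB97M-V/def2-TZVP//B3LYP-D3(BJ)/ma-def2-SVP (with p functions on hydrogen) in a conductor-like polarizable continuum model of acetonitrile, unless something else is named, and a barrier is counted from the reactant at its lowest located minimum; the geometries were optimised in that medium too.

How high, then, is the saddle point? The calculation finds a 26.6 kcal/mol barrier in electronic energy above the reactant at its lowest located minimum at ωB97M-V/def2-TZVP//B3LYP-D3(BJ)/ma-def2-SVP (with p functions on hydrogen) in a conductor-like polarizable continuum model of acetonitrile. The blind forecast of 19.0 kcal/mol for the barrier in electronic energy above the reactant at its lowest located minimum at ωB97M-V/def2-TZVP//B3LYP-D3(BJ)/ma-def2-SVP (with p functions on hydrogen) in a conductor-like polarizable continuum model of acetonitrile lies 7.6 kcal/mol under the calculated value.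

A sceptic asks next where the count begins. The path's own reactant end is a second starting point, and for it the computed profile has a 26.6 kcal/mol barrier in electronic energy above the minimum at the reactant end of the path at ωB97M-V/def2-TZVP//B3LYP-D3(BJ)/ma-def2-SVP (with p functions on hydrogen) in a conductor-like polarizable continuum model of acetonitrile.

Is the figure tied to one level of theory? Keeping the structures of the saddle point and of the minima on both sides as B3LYP-D3(BJ)/ma-def2-SVP (with p functions on hydrogen) gave them, the barrier in electronic energy above the reactant at its lowest located minimum in a conductor-like polarizable continuum model of acetonitrile is 18.7 kcal/mol at B3LYP-D3(BJ)/ma-def2-SVP (with p functions on hydrogen), 15.9 kcal/mol at B3LYP-D3(BJ)/def2-TZVP, 23.0 kcal/mol at PBE0-D3(BJ)/def2-TZVP, 25.2 kcal/mol at ωB97X-D/def2-TZVP and 26.6 kcal/mol at ωB97M-V/def2-TZVP.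

What does the continuum contribute to the barrier? Going from the gas phase to a conductor-like polarizable continuum model of acetonitrile at B3LYP-D3(BJ)/ma-def2-SVP (with p functions on hydrogen), both on the geometries optimised in a conductor-like polarizable continuum model of acetonitrile, in electronic energy, raises the barrier, counted from the reactant at its lowest located minimum, by 12.7 kcal/mol. At this level, the medium thus stabilises the reactant carboxylate, relative to the saddle point, more heavily than the forecaster expected. Does the answer depend on which continuum is chosen? Here is a second one: going from the gas phase to a conductor-like polarizable continuum model of dichloromethane at B3LYP-D3(BJ)/ma-def2-SVP (with p functions on hydrogen), both on the geometries optimised in a conductor-like polarizable continuum model of acetonitrile, in electronic energy, raises the barrier, counted from the reactant at its lowest located minimum, by 11.4 kcal/mol. A third completes the comparison: going from the gas phase to a conductor-like polarizable continuum model of water at B3LYP-D3(BJ)/ma-def2-SVP (with p functions on hydrogen), both on the geometries optimised in a conductor-like polarizable continuum model of acetonitrile, in electronic energy, raises the barrier, counted from the reactant at its lowest located minimum, by 12.9 kcal/mol.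

Where does the step lead? The path ends with a reaction energy in electronic energy between the minima at the two ends of the path at ωB97M-V/def2-TZVP//B3LYP-D3(BJ)/ma-def2-SVP (with p functions on hydrogen) in a conductor-like polarizable continuum model of acetonitrile that comes to -27.7 kcal/mol. A second level shows a reaction energy in electronic energy between the minima at the two ends of the path at B3LYP-D3(BJ)/ma-def2-SVP (with p functions on hydrogen) in a conductor-like polarizable continuum model of acetonitrile that comes to -26.6 kcal/mol. The two sides, taken apart, show a reaction energy in electronic energy between the separate, relaxed molecules of the two sides at ωB97M-V/def2-TZVP//B3LYP-D3(BJ)/ma-def2-SVP (with p functions on hydrogen) in a conductor-like polarizable continuum model of acetonitrile that comes to -25.8 kcal/mol. The blind forecast of -25.0 kcal/mol for the reaction energy in electronic energy between the separate, relaxed molecules of the two sides at ωB97M-V/def2-TZVP//B3LYP-D3(BJ)/ma-def2-SVP (with p functions on hydrogen) in a conductor-like polarizable continuum model of acetonitrile lies 0.8 kcal/mol over the calculated value and counts as a hit.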